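`COc1ccccc1[S@@:5]([CH2:1][CH:4]=[CH2:9])=[O:7]>>COc1ccccc1[S:5][O:7][CH2:9][CH:4]=[CH2:1]`

`COC(=O)c1ccc([S@:5]([CH2:1][CH:4]=[CH2:9])=[O:7])cc1>>COC(=O)c1ccc([S:5][O:7][CH2:9][CH:4]=[CH2:1])cc1`

The two reactions shown share their class: either one, taken from left to right as drawn, is a [2,3]-sigmatropic rearrangement of an allylic sulfoxide or selenoxide (the Mislow-Evans type).

Same in both reactions: one molecule on the left, one molecule on the right, and the same five labelled atoms, C1, C4 and C9 of the allyl chain plus S5 and O7. Left-hand side, for the 2-methoxyphenyl member and the 4-(methoxycarbonyl)phenyl member alike: S5 carries a double bond to O7 and a single bond to C1, a methylene carbon. C1 is joined by a single bond to C4, and C4 by a double bond to C9, the terminal methylene. Right-hand side: an open chain, with S5 bonded to O7, O7 to C9, C9 to C4 and C4 to C1, and C1 is now the terminal methylene.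

Reading left to right, C9-O7 forms and C1-S5 breaks. S5-O7 drops to a single bond, C9-C4 drops to a single bond, and C4-C1 rises to a double bond.

The one changed group is the aryl group on S5. In the 2-methoxyphenyl member it is a benzene ring with a methoxy group ortho to the ring carbon bonded to S5. In the 4-(methoxycarbonyl)phenyl member it is a benzene ring with an ester group para to that carbon. On both sides of each reaction the ring sits directly on S5, an atom whose bonds change. The methoxy group and the ester group are themselves bonded to none of C1, C4, C9, S5 or O7.

Lower means more negative or less positive, and a lower member is named only where the two differ by more than 1.0 kcal/mol; only the level changes; the reaction energies stay electronic and in the gas phase; either member's reaction energy is a difference between the reactant and the product, each at its lowest located minimum: right-hand side less left-hand side; the four numbers rest on the structures optimised at B3LYP-D3(BJ)/def2-SVP.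

The reaction energies at B3LYP-D3(BJ)/def2-SVP are -8.2 kcal/mol (the 2-methoxyphenyl member) and -10.7 kcal/mol (the 4-(methoxycarbonyl)phenyl member): a difference of 2.5 kcal/mol, and the 4-(methoxycarbonyl)phenyl member lies lower.

At ωB97M-V/def2-TZVP the reaction energy of the 2-methoxyphenyl member is 0.8 kcal/mol and that of the 4-(methoxycarbonyl)phenyl member 0.0 kcal/mol; neither is named as the lower, since 0.8 kcal/mol is too close to call.

Subtracting the 2-methoxyphenyl member's reaction energy from the 4-(methoxycarbonyl)phenyl member's gives the energy of a formal exchange: the 4-(methoxycarbonyl)phenyl member's reaction forwards, the 2-methoxyphenyl member's backwards.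

As the level changes, the 2-methoxyphenyl member's reaction energy shifts by +9.0 kcal/mol, the 4-(methoxycarbonyl)phenyl member's by +10.7 kcal/mol; with its sign, the difference is -2.5 kcal/mol before and -0.8 kcal/mol after the change, 1.7 kcal/mol apart.

For this class the count runs over 155 pairs, which draw on 130 reactions: by size, reaction energies shift by 9.6 kcal/mol in the median and differences change by 0.8 kcal/mol; eight in ten differences change by no more than 1.3 kcal/mol; of 103 pairs with a lower member at B3LYP-D3(BJ)/def2-SVP, that member is still the lower at ωB97M-V/def2-TZVP in 79, the other one in 1, and the call is too close in 23; the pairs counted for the class include this pair.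

If a further pair from the class is to be judged, take the difference as it stands at B3LYP-D3(BJ)/def2-SVP and use that value at ωB97M-V/def2-TZVP: eight pairs out of ten stay within 1.3 kcal/mol; the ranking is kept in 79 of 103 ranked pairs; single reaction energies are shifted at least twice as much, 9.6 kcal/mol against 0.8 kcal/mol in the median; the counts compare one setting with the other and give no verdict on either level.

This pair: a change of 1.7 kcal/mol in the difference, outside the 1.3 kcal/mol that covers eight pairs in ten; and a ranking is possible at B3LYP-D3(BJ)/def2-SVP (the 4-(methoxycarbonyl)phenyl member lower) but not at ωB97M-V/def2-TZVP.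

How often such an estimate holds was counted on some computed cases of the class; for further cases it may hold less often.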